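The bonds to make and break are read off `C[c:11]1[n:3][n:6][cH:7][n:8][n:4]1.CC[C:9](C)=[CH2:1]>>CC[C@@:9]1(C)[C@@H:7]2[N:6]=[N:3][C@@:11](C)([N:4]=[N:8]2)[CH2:1]1`. The step drawn here, read from left to right, is a Diels-Alder reaction of an azine with an alkene.

The azine `C[c:11]1[n:3][n:6][cH:7][n:8][n:4]1` is a six-membered ring of two carbons and four nitrogens. Going round it, the atoms run C11, N3, N6, C7, N8, N4, and this places C7 and C11 opposite each other. C11 carries a methyl group and C7 a hydrogen. The alkene `[CH2:1]=[C:9](C)CC` has its double bond between C1 and C9: C1 is a methylene end, and C9 bears a methyl group and an ethyl group.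

Two bonds form, both carbon-carbon. C11-C1 forms between the ring carbon with the methyl group and the methylene end. C7-C9 forms between the ring carbon with the hydrogen and the alkene carbon with the two groups. No bond breaks as drawn; every other change is one of bond order. C1-C9 drops to a single bond. In the ring, C11-N3, C11-N4, N6-C7 and N8-C7 each drop to a single bond. N3-N6 and N4-N8 each rise to a double bond.

New in the product `CC[C@:9]1(C)[CH2:1][C@:11]2(C)[N:4]=[N:8][C@H:7]1[N:6]=[N:3]2` is a bridged bicycle with C7 and C11 as its bridgeheads. Three two-atom bridges span them: two of nitrogen, each with a nitrogen-nitrogen double bond, and one made of C1 and C9. C7 now bears its hydrogen, two nitrogens and C9; C11 bears its methyl group, two nitrogens and C1; C9 has four carbon neighbours; C1 is a methylene between C9 and C11.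

Barriers from the separated molecules, in electronic energy, in the gas phase, on geometries optimised at B3LYP-D3(BJ)/def2-SVP. 13.5 kcal/mol at M06-2X/def2-TZVP, 13.8 kcal/mol at ωB97M-V/def2-TZVP: this step's barrier moves by +0.3 kcal/mol between the two. The 221 steps of its class computed alike show +0.3 kcal/mol in the median for that change, eight of ten between -0.1 kcal/mol and +0.6 kcal/mol: this step lies inside that span. Between M06-2X/def2-TZVP and ωB97M-V/def2-TZVP the class's median move is small, +0.3 kcal/mol: on a next step of this class computed alike it is the allowance that counts: 0.4 kcal/mol around the barrier at M06-2X/def2-TZVP with the median added, as in eight of ten or more of these steps. On this step itself 13.5 kcal/mol with the median added gives 13.8 kcal/mol, 0.0 kcal/mol from the 13.8 kcal/mol at ωB97M-V/def2-TZVP: within that allowance.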